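`CC[C:8](C)=[N+:9]=[N-:4].OC[C:7]#[CH:2]>>CC[C@@:8]1(C)[N:9]=[N:4][CH:2]=[C:7]1CO`

`CC[C:8](C)=[N+:9]=[N-:4].C[C:7]#[CH:2]>>CC[C@@:8]1(C)[N:9]=[N:4][CH:2]=[C:7]1C`

Read from left to right, both reactions drawn here are of one class: each is a 1,3-dipolar cycloaddition of a diazo compound to an alkyne.

One change separates the two drawings: the group on C7 is a hydroxymethyl group in the hydroxymethyl member and a methyl group in the methyl member. Everything else is shared. The diazo partner has C8 carrying an ethyl and a methyl group, with a double bond to N9 and a double bond from N9 on to the terminal N4; formal plus on N9, formal minus on N4. The other partner is a terminal alkyne: propargyl alcohol for the hydroxymethyl member, propyne for the methyl member. Its triple bond joins C7 and C2, and C2 carries the hydrogen. Two bonds form in both reactions: C8-C7 and N4-C2. Nothing breaks outright as drawn. C8-N9 drops to a single bond, and C7-C2 goes from triple to double. Note to self: the changed group sits directly on C7, an atom that takes on a new bond. Each product is a ring of five atoms, running C8, N9, N4, C2, C7, with double bonds between N9 and N4 and between C2 and C7. C8 is now a ring carbon still holding its ethyl and methyl groups.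

Which barrier is the lower is said only for gaps over 1.0 kcal/mol; one set of geometries, from B3LYP-D3(BJ)/def2-SVP, serves both levels; electronic energy and the gas phase apply to every barrier here; either member's barrier starts from the separated molecules.

At B3LYP-D3(BJ)/def2-SVP, the hydroxymethyl member has a barrier of 7.9 kcal/mol and the methyl member one of 12.0 kcal/mol: the two lie 4.1 kcal/mol apart, and the hydroxymethyl member has the lower barrier.

The hydroxymethyl member's barrier stands at 10.1 kcal/mol and the methyl member's at 14.1 kcal/mol at B3LYP-D3(BJ)/def2-TZVP: the two lie 4.0 kcal/mol apart, and the hydroxymethyl member has the lower barrier.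

The hydroxymethyl member's barrier moves by +2.2 kcal/mol from B3LYP-D3(BJ)/def2-SVP to B3LYP-D3(BJ)/def2-TZVP, the methyl member's by +2.1 kcal/mol; the gap, the methyl member's barrier less the hydroxymethyl member's, goes from +4.1 kcal/mol to +4.0 kcal/mol: a move of 0.1 kcal/mol.

Taking the counted pairs of the class together, 327 pairs of 313 reactions, barriers move by 2.4 kcal/mol in the median, gaps by 0.4 kcal/mol, each taken without its sign; in eight of ten pairs the gap moves by 1.0 kcal/mol at most; 226 of the pairs have a gap that is called at B3LYP-D3(BJ)/def2-SVP: at B3LYP-D3(BJ)/def2-TZVP the order is kept in 201 of these, turned round in 1 and too close to call in 24; this pair is one of those counted.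

With a further pair of the class in view, the gap at B3LYP-D3(BJ)/def2-SVP stands for the gap at B3LYP-D3(BJ)/def2-TZVP, give or take 1.0 kcal/mol in eight cases of ten; against a gap's 0.4 kcal/mol, a barrier's own median move is 2.4 kcal/mol: twice as much or more; these numbers are on the change of level alone, not on how true either level is.

This pair's gap moves by 0.1 kcal/mol, within the allowance of 1.0 kcal/mol; the pair's order holds: the hydroxymethyl member has the lower barrier at B3LYP-D3(BJ)/def2-SVP and at B3LYP-D3(BJ)/def2-TZVP.

How often such an estimate holds was counted on some computed cases of the class; for further cases it may hold less often.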